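Start with what you can see in the drawing: `O=[c:6]1[o:3][c:5](-c2ccc(-c3cc(F)cc(F)c3)o2)[n:2][s:7]1>>O=[C:6]=[O:3].Fc1cc(F)cc(-c2ccc([C:5]#[N+:2][S-:7])o2)c1`. The five-membered ring runs C6, O3, C5, N2, S7, and C6 is a carbonyl carbon. C5 carries a furan ring, with N2 on one side of it and O3 on the other. What has to go? Two bonds break, C5-O3 and S7-C6, and C6 leaves with O3 as carbon dioxide, while C5, N2 and S7 stay on the furan as a chain.

Now the one change. The member drawn above has a 3,5-difluorophenyl group at the other end of the furan ring, and the fluoro member, `O=[c:6]1[o:3][c:5](-c2ccc(F)o2)[n:2][s:7]1`, has a single fluorine atom at that spot. Where does this group sit? It stands on no reacting atom and next to none, with the furan between it and C5.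

What should such a change do? The forecaster reasoned that both groups would act through the furan onto C5. It reasoned that a fluorine on the furan would push and pull about equally. It thought the phenyl group would extend conjugation, with its two fluorines dampening any donation. The forecaster judged both groups to be close to neutral. The forecaster concluded that the two barriers would be the same, with a slim gap between them.

Energies are given in electronic energy at ωB97M-V/def2-TZVP//B3LYP-D3(BJ)/def2-SVP in the gas phase, unless something else is named, and a barrier is counted from the reactant at its lowest located minimum. The blind forecast that the two barriers would come out about the same does not hold: the barrier in electronic energy above the reactant at its lowest located minimum at ωB97M-V/def2-TZVP//B3LYP-D3(BJ)/def2-SVP in the gas phase for the 3,5-difluorophenyl member, 43.9 kcal/mol, is higher than that for the fluoro member, 42.4 kcal/mol. As for the size of the gap, the blind forecast of 0.4 kcal/mol for the gap between the two barriers in electronic energy above the reactant at its lowest located minimum at ωB97M-V/def2-TZVP//B3LYP-D3(BJ)/def2-SVP in the gas phase came out 1.1 kcal/mol too small. Where does that leave the two members? The barrier in electronic energy above the reactant at its lowest located minimum at ωB97M-V/def2-TZVP//B3LYP-D3(BJ)/def2-SVP in the gas phase of the fluoro member lies 1.5 kcal/mol below that of the 3,5-difluorophenyl member.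

Now open up each transition state, and take the bonds one at a time. The bond orders are of Wiberg's kind, in the IAO basis, at B3LYP-D3(BJ)/def2-SVP. The changed group hangs on the furan, and the furan hangs on C5. The bond to ask about now is C5-O3. How do you find it in the two members? The two members are about the same in the C5-O3 distance and the share of its change in bond order that C5-O3 has made, all at the transition state.

Then comes the bond on the other side of the ring, S7-C6. How long is it? S7-C6 at the transition state of the 3,5-difluorophenyl member, 2.23 Å, is longer than that bond at the transition state of the fluoro member, 2.14 Å. And how far has it come? The share of its change in bond order that S7-C6 has made at the transition state of the 3,5-difluorophenyl member, 52%, is larger than that at the transition state of the fluoro member, 46%. Now stay inside one member at a time and set its two breaking bonds side by side: at the transition state of the 3,5-difluorophenyl member, C5-O3 is further along than S7-C6, and at the transition state of the fluoro member, S7-C6 is less advanced than C5-O3.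

Where does the step end? The reaction energy in electronic energy between the separate, relaxed molecules of the two sides at ωB97M-V/def2-TZVP//B3LYP-D3(BJ)/def2-SVP in the gas phase for the 3,5-difluorophenyl member, 22.2 kcal/mol, and that for the fluoro member, 22.1 kcal/mol, are about the same. Take the barriers again, this time from the calculation that supplied the geometries: the barrier in electronic energy above the reactant at its lowest located minimum at B3LYP-D3(BJ)/def2-SVP in the gas phase for the 3,5-difluorophenyl member, 35.4 kcal/mol, and that for the fluoro member, 35.3 kcal/mol, are about the same.

And the S7-C6 distance at the transition state, how does it go with the barrier? In this pair the lower barrier in electronic energy above the reactant at its lowest located minimum at ωB97M-V/def2-TZVP//B3LYP-D3(BJ)/def2-SVP in the gas phase goes with the shorter S7-C6 distance at the transition state.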